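`N#C[C:1]([O:8][CH2:4][CH:2]=[CH2:7])=[S:6]`

The ring to track has six atoms, S6, C1, O8, C4, C2 and C7, in the step `N#C[C:1]([O:8][CH2:4][CH:2]=[CH2:7])=[S:6]>>N#C[C:1](=[O:8])[S:6][CH2:7][CH:2]=[CH2:4]`. The step drawn here, read from left to right, is a [3,3] rearrangement of an O-allylic thiono compound to the S-allylic thiolo compound, drawn as one step. Notes on the drawing, reactant side: this is one neutral molecule, and C1 bears a cyano group. S6 is doubly bonded to C1, and O8 is singly bonded to it. O8 holds an allyl chain through C4, a methylene end. C2 is the middle carbon of that chain, and C7, the other methylene end, is doubly bonded to C2. The product side is again one neutral molecule, an isomer of the reactant, with the allyl chain on sulfur and a carbonyl group at C1. The new bond is S6-C7, and O8-C4 is lost. At the carbon bearing the cyano group, C1-O8 rises to a double bond and S6-C1 drops to a single bond. In the chain, C4-C2 rises to a double bond and C2-C7 drops to a single bond. Both reaction energies are differences between the reactant and the product, each at its lowest located minimum, product side less reactant side; a single level serves throughout, B3LYP-D3(BJ)/def2-SVP in the gas phase, for geometries and harmonic frequencies too; throughout this class one molecule becomes another. For this step the calculation gives a reaction energy of -9.8 kcal/mol in electronic energy and of -10.9 kcal/mol with zero-point energy: its correction is -1.1 kcal/mol. The correction is a change in zero-point energy, the energy that every vibration keeps even at absolute zero: no molecule is gained or lost here, so the correction reflects stiffer or softer vibrations, not more or fewer of them. Class aside, over 14,077 computed steps in which one molecule becomes another, none larger than 26 non-hydrogen atoms, the middle one of the corrections is 0.0 kcal/mol; four in five stay between -0.9 kcal/mol and +1.8 kcal/mol; for a step whose class is not counted, that gives: the electronic reaction energy as it stands, margin 1.8 kcal/mol. Among 344 counted steps of this class the median correction is -0.8 kcal/mol; -1.0 kcal/mol to -0.7 kcal/mol holds four in five; the step told here stands under that range. Knowing the class sharpens the estimate: take 0.8 kcal/mol off the electronic reaction energy of a further step to reach the one with zero-point energy, margin 0.2 kcal/mol, that range's farthest reach from its median; it is the correction's spread that the margin measures: how accurate the reaction energy is at this level is another matter. Here the rule by the count of molecules leaves -9.8 kcal/mol as it stands, and the calculation gives -10.9 kcal/mol: a gap of 1.1 kcal/mol, inside that rule's margin of 1.8 kcal/mol. Worked with the class's median, -9.8 kcal/mol less 0.8 kcal/mol comes to -10.6 kcal/mol, 0.3 kcal/mol from the computed -10.9 kcal/mol, outside the class's margin of 0.2 kcal/mol; the nearer estimate is the class's.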